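Bonds to make and break, by label, in `FC(F)(F)c1cccc([C@H:3]2[CH:1]=[CH:5][O:4]2)c1>>FC(F)(F)c1cccc(/[CH:3]=[CH:1]/[CH:5]=[O:4])c1`: O4-C3 has to break, and no pair of atoms unbonded on the left ends up bonded on the right. As drawn, from left to right, this step is a four-electron ring opening of a 2H-oxete.

The left-hand molecule has a four-membered ring of C3, C1, C5 and O4. Going round it, C3 is joined to C1 by a single bond, C1 to C5 by a double bond, C5 to O4 by a single bond, and O4 back to C3 by a single bond. O4 is the one heteroatom in the ring, with two carbon neighbours. C3 is the one saturated ring carbon and a stereocentre, drawn as a single enantiomer. It bears one hydrogen and an aryl ring, and that aryl ring carries a trifluoromethyl group meta to C3. C1 and C5 bear one hydrogen each, and nothing else is attached to the four-membered ring. None of the bonds of the aryl ring or the trifluoromethyl group is on the list of changes. No hydrogen moves either: C3, C1 and C5 each keep the one they have.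

With O4-C3 broken, the four-membered ring is gone and the product is an open chain. O4-C5 rises to a double bond, so C5 is now an aldehyde carbon bearing its hydrogen. C5-C1 drops to a single bond. C1-C3 rises to a double bond, drawn trans, with the aryl ring on C3 and the aldehyde carbon on C1 on opposite sides. C3 is no longer a stereocentre.

On geometries from B3LYP-D3(BJ)/def2-SVP throughout: electronic energies in the gas phase, with barriers from the reactant at its lowest located minimum. At B3LYP-D3(BJ)/def2-SVP this step's barrier is 17.5 kcal/mol, at B3LYP-D3(BJ)/def2-TZVP 15.3 kcal/mol: a move by -2.2 kcal/mol. Over 206 steps of the class, computed alike, that change has a median of -1.8 kcal/mol; its middle eight tenths run from -2.4 kcal/mol to -1.3 kcal/mol: this step lies inside that span. What to allow for on a next step of this class computed alike: 0.6 kcal/mol around the barrier at B3LYP-D3(BJ)/def2-SVP with the class's median added, as in eight of ten or more of these steps. This step's own sum, 15.7 kcal/mol, misses its barrier at B3LYP-D3(BJ)/def2-TZVP by 0.4 kcal/mol: within the allowance.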